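The bonds to be broken and made are named by their labels in the drawing: `C[C:1]1=[CH:2][CH2:7][S:4](=O)(=O)[CH2:6][CH:9]=[C:5]1C=O>>C/[C:1]([CH:2]=[CH2:7])=[C:5](\C=O)[CH:9]=[CH2:6].O=[S:4]=O`. The step drawn here, read from left to right, is a cheletropic loss of sulfur dioxide from a 2,7-dihydrothiepine 1,1-dioxide to a hexa-1,3,5-triene whose middle double bond is cis along the chain. In the triene that forms, the chain runs cis through the middle double bond, so the two other groups on that bond, one of them a methyl group, stand cis to each other; whether the bond is labelled E or Z depends only on the priority ranks of its groups. C7-S4 and C6-S4 are the two bonds that break, and no new bond joins two atoms that were apart in the reactant. The reactant is a seven-membered ring of C1, C2, C7, S4, C6, C9 and C5. S4 carries two oxygens and leaves with them as sulfur dioxide. C7 and C6 are the methylene carbons bonded to S4. C1 carries a methyl group and C5 a formyl group. C1 and C5 are bonded to each other, and the ring double bonds are C1 to C2 and C5 to C9. In the open-chain product, C7-C2 rises to a double bond, and so does C9-C6, each with a methylene end. C1-C5 also rises to a double bond, and it bears the methyl and formyl groups. C2-C1 drops to a single bond, as does C5-C9. No structure was relaxed in a solvent model: each such model acts on the gas-phase geometries as they are; every barrier here is an electronic energy at B3LYP-D3(BJ)/def2-SVP; barriers are heights above the reactant at its lowest located minimum. From the gas phase to a conductor-like polarizable continuum model of toluene this step's barrier goes from 22.3 kcal/mol to 23.1 kcal/mol, and the shift is +0.8 kcal/mol. Taking the 137 counted steps of the class together, a median shift of +0.6 kcal/mol is found, and a span of +0.1 kcal/mol to +0.8 kcal/mol for eight of ten; this step, itself counted, lies at the upper edge of that span. With a further step of the class in view, the estimate of the barrier in the conductor-like model of toluene is the value in the gas phase plus 0.6 kcal/mol; that estimate has a margin of 0.5 kcal/mol, the farthest that the span runs from its median; the margin speaks of the shift alone and leaves open whether the continuum model is right; more than half of the median shift is margin here (0.5 kcal/mol of 0.6 kcal/mol): the direction carries to a further step, the size much less so. Worked through for this step, 22.3 kcal/mol plus 0.6 kcal/mol equals 22.9 kcal/mol; the barrier computed in the conductor-like model of toluene is 23.1 kcal/mol; the gap, 0.2 kcal/mol, lies inside the margin; the barrier in the gas phase, left as it is, lies 0.8 kcal/mol from the value computed in the conductor-like model of toluene. With the geometries unchanged, a better level, ωB97M-V/def2-TZVP, gives this step a gas-phase barrier of 39.5 kcal/mol.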